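`[H]/N=[C:5]1\[C-:7](O)[C:8](C)(C)[N@H+:9]1O`

I start with the four atoms where everything happens: C5, C7, C8 and N9. At the saddle point these reacting atoms form a ring of four atoms. Here is the whole step with its labels: `[H]/N=[C:5]1\[C-:7](O)[C:8](C)(C)[N@H+:9]1O>>[H]/N=[C:5](\[C:7](O)=[C:8](C)C)[NH:9]O`.

I read the reactant, `[H]/N=[C:5]1\[C-:7](O)[C:8](C)(C)[N@H+:9]1O`. N9 carries a positive formal charge, a hydroxyl group and a hydrogen. It is bonded to C5 and to C8. C7 carries the negative formal charge and a hydroxyl group. It sits between C5 and C8. C8 holds two methyl groups. C5 bears the imine nitrogen outside the four atoms.

Now the product, `[H]/N=[C:5](\[C:7](O)=[C:8](C)C)[NH:9]O`. The formal charges are gone. N9 is still attached to C5 and no longer to C8. So N9-C8 breaks. C7-C8 rises to a double bond. That is what the drawings show, and I commit to it: one bond is cut, the carbanion's pair goes into the neighbouring carbon-carbon bond, and an open chain remains.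

What does this cost? How high is the saddle point above the reactant minimum, and how does the number move when the functional and the basis set are changed? I need a convention before any energy: the level is B3LYP-D3(BJ)/def2-SVP in the gas phase and the energies are given in electronic energy, unless something else is named; a barrier is counted from the minimum at the reactant end of the path.

I begin at the level of the geometry. The calculation gives a barrier of 14.0 kcal/mol in electronic energy above the minimum at the reactant end of the path at B3LYP-D3(BJ)/def2-SVP in the gas phase. For the way to the open chain it gives a reaction energy of -42.2 kcal/mol in electronic energy between the minima at the two ends of the path at B3LYP-D3(BJ)/def2-SVP in the gas phase.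

Next I take away the dispersion term and keep the basis set. The calculation gives a barrier of 14.0 kcal/mol in electronic energy above the minimum at the reactant end of the path at B3LYP/def2-SVP//B3LYP-D3(BJ)/def2-SVP in the gas phase. As for the difference, going from B3LYP-D3(BJ)/def2-SVP to B3LYP/def2-SVP//B3LYP-D3(BJ)/def2-SVP, in electronic energy in the gas phase, moves the barrier, counted from the minimum at the reactant end of the path, by 0.1 kcal/mol, which counts as about the same. The end points give a reaction energy of -42.8 kcal/mol in electronic energy between the minima at the two ends of the path at B3LYP/def2-SVP//B3LYP-D3(BJ)/def2-SVP in the gas phase.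

Then another functional with another basis set. The calculation gives a barrier of 18.4 kcal/mol in electronic energy above the minimum at the reactant end of the path at M06-2X/def2-TZVP//B3LYP-D3(BJ)/def2-SVP in the gas phase. Against my starting value, going from B3LYP-D3(BJ)/def2-SVP to M06-2X/def2-TZVP//B3LYP-D3(BJ)/def2-SVP, in electronic energy in the gas phase, raises the barrier, counted from the minimum at the reactant end of the path, by 4.3 kcal/mol. Between the end points the calculation gives a reaction energy of -40.8 kcal/mol in electronic energy between the minima at the two ends of the path at M06-2X/def2-TZVP//B3LYP-D3(BJ)/def2-SVP in the gas phase.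

One functional remains, with that same basis set. The calculation gives a barrier of 17.4 kcal/mol in electronic energy above the minimum at the reactant end of the path at ωB97M-V/def2-TZVP//B3LYP-D3(BJ)/def2-SVP in the gas phase. Between the end points it gives a reaction energy of -40.0 kcal/mol in electronic energy between the minima at the two ends of the path at ωB97M-V/def2-TZVP//B3LYP-D3(BJ)/def2-SVP in the gas phase. Against my starting value, going from B3LYP-D3(BJ)/def2-SVP to ωB97M-V/def2-TZVP//B3LYP-D3(BJ)/def2-SVP, in electronic energy in the gas phase, raises the barrier, counted from the minimum at the reactant end of the path, by 3.4 kcal/mol.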